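At the top of the climb, how much of the bond that breaks is still there? Here is the step as drawn: `COC[C:2]1=[CH:5][CH2:9][N:8]1C(C)=O>>COC/[C:2]([CH:5]=[CH2:9])=[N:8]\C(C)=O`. As drawn, from left to right, this step is a ring opening of N-acyl-2-azetines to N-acyl-1-azadienes.

Look at the left side first. The ring as drawn has four members. C2 and C5 share the double bond, C9 is a methylene carbon, and N8 carries the acetyl group. C2 also carries the methoxymethyl group. Now read across to the right side. N8-C9 breaks, and the ring is gone. What else changes? N8-C2 rises to a double bond, C5-C9 rises to a double bond, and C2-C5 drops to a single bond. So you have four bonds to watch. Does N8-C9 go alone while the other three wait, or do all four change in one sweep?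

Now the saddle point, and a note on terms: the bond orders are of Wiberg's kind, in the IAO basis and the charges are IAO charges, at B3LYP-D3(BJ)/def2-SVP. Start with the bond that breaks. The optimised structures have N8-C9 at 1.49 Å at the reactant end of the path and N8-C9 at 2.05 Å at the transition state. What is left of it? You find N8-C9 with a bond order of 0.55, and N8-C9 has made 47% of its change in bond order. And the other three bonds? They stand at N8-C2 with a bond order of 1.33, C5-C9 with a bond order of 1.32 and C2-C5 with a bond order of 1.48. Along the path the bonds change in one stage, and this is a central transition state.

Which end of the breaking bond takes up electrons? At the nitrogen end you have N8 with a charge of -0.17 e at the reactant end of the path and N8 with a charge of -0.29 e at the transition state. At the carbon end you have C9 with a charge of -0.13 e at the reactant end of the path and C9 with a charge of -0.10 e at the transition state.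

How high is the climb, then? For the energies, unless the sentence names something else, read every energy as electronic energy at ωB97M-V/def2-TZVP on geometries from B3LYP-D3(BJ)/def2-SVP in the gas phase and every barrier as measured from the reactant at its lowest located minimum. The calculation gives a 36.2 kcal/mol barrier above the reactant at its lowest located minimum, in electronic energy at ωB97M-V/def2-TZVP//B3LYP-D3(BJ)/def2-SVP in the gas phase. And where does the step end? It ends with a -9.4 kcal/mol reaction energy between the reactant and the product, each at its lowest located minimum, in electronic energy at ωB97M-V/def2-TZVP//B3LYP-D3(BJ)/def2-SVP in the gas phase.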